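The question is how high the barrier of this double hydrogen transfer lies, how long its two breaking bonds are at the transition state, and where that transition state stands along the path. The forecaster could see the structures, the bonds that change, the level and the medium; it could see no number of the calculation. The step is `C[C:2](N)=[O:8].O=[CH:6][NH2:7]>>C[CH:2](N)[OH:8].O=[C:6]=[NH:7]`. Partner A is `[NH2:7][CH:6]=O`, which bears H7, H6, C6 and N7, and partner B is `C[C:2](N)=[O:8]`, which bears C2 and O8. H6 passes from C6 to C2, and H7 passes from N7 to O8. C2-H6 and O8-H7 form; C6-H6 and N7-H7 break. N7-C6 rises to a double bond and C2-O8 drops to a single bond. The reacting atoms make up a ring of six atoms.

The forecaster reasoned that H6 would travel as a hydride-like particle and H7 as a proton. It reasoned that the amino group on C2 would feed electrons into the carbonyl and leave C2 a poor acceptor for H6. The forecaster thought that saturating C2 would cost the amide its stabilisation, and it expected the product to be weakly bound relative to that amide. It concluded that the step should be demanding and should run uphill. The forecaster inferred from the uphill course that the transition state should lie toward the product side. It expected C6-H6 to stretch strongly before C2 could take up H6. The forecaster thought that handing H7 to the basic oxygen O8 would be easier, and it expected N7-H7 to stretch less.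

The energies come next. Barriers are counted from the separated molecules; unless something else is named they are given in electronic energy, in the gas phase, at ωB97M-V/def2-TZVP//B3LYP-D3(BJ)/def2-SVP. Across the step the calculation gives a reaction energy of 17.8 kcal/mol in electronic energy between the separate, relaxed molecules of the two sides at ωB97M-V/def2-TZVP//B3LYP-D3(BJ)/def2-SVP in the gas phase. Distortion enters the climb on both sides: the electronic distortion energy of partner A at B3LYP-D3(BJ)/def2-SVP in the gas phase, 89.6 kcal/mol, is larger than that of partner B, 24.5 kcal/mol. With the attraction between the partners included, the 89.6 kcal/mol of electronic energy to distort partner A, the 24.5 kcal/mol of electronic energy to distort partner B and the electronic interaction energy of -74.1 kcal/mol between them add up to the barrier of 40.0 kcal/mol in electronic energy above the separated molecules at B3LYP-D3(BJ)/def2-SVP in the gas phase. The final figure for this step is a barrier in electronic energy above the separated molecules at ωB97M-V/def2-TZVP//B3LYP-D3(BJ)/def2-SVP in the gas phase that comes to 49.0 kcal/mol. The blind forecast of 48.0 kcal/mol for the barrier in electronic energy above the separated molecules at ωB97M-V/def2-TZVP//B3LYP-D3(BJ)/def2-SVP in the gas phase came out 1.0 kcal/mol too low, which counts as a hit.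

The saddle point has a single imaginary frequency of 818i cm-1, and the path has a single stage. Partner A shows C6-H6 measuring 1.12 Å at the reactant end of the path and C6-H6 measuring 1.35 Å at the transition state. The forecast of 1.40 Å for C6-H6 came out 0.05 Å too long, which counts as a hit. At N7 the optimised structures have N7-H7 measuring 1.03 Å at the reactant end of the path and N7-H7 measuring 1.53 Å at the transition state. On that second bond, the forecast of 1.25 Å for N7-H7 came out 0.28 Å too short. On the side of partner B the calculation has C2-H6 measuring 1.36 Å and C2-H6 measuring 1.12 Å at the product end of the path. The O8 end shows O8-H7 measuring 1.05 Å at the transition state and O8-H7 measuring 0.97 Å at the product end of the path.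

The position of the transition state remains, and it needs one definition: by bond order is meant the Wiberg bond order in the IAO basis, by charge the IAO charge, at B3LYP-D3(BJ)/def2-SVP. At the two carbon ends and the two heteroatom ends of the moving hydrogens, the bond order of C2-H6 at the transition state, 0.46, is smaller than that of O8-H7, 0.61, and the bond order of N7-H7 at the transition state, 0.26, is smaller than that of C6-H6, 0.44. For the hydrogen H6, C2-H6 has covered 50% of the way to its product bond order at the transition state, and C6-H6 has covered 50% of the way to its product bond order. For the hydrogen H7, O8-H7 has covered 72% of the way to its product bond order, and N7-H7 has covered 73% of the way to its product bond order. Over the ring as a whole, the four forming and breaking bonds have made 61% of their change in bond order on average. The blind forecast that the transition state would be late holds: the transition state is late.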